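What sits on the reacting atoms? The ring of `O=[S@:3]1[CH2:2][C:4](c2cccc(C(F)(F)F)c2)=[CH:9][CH2:1][O:6]1` holds six atoms: S3, C2, C4, C9, C1 and O6. S3 carries an exocyclic oxygen beside its bond to O6. C2 and C1 are methylene carbons, C2 bound to sulfur and C1 bound to O6. A double bond joins C4 to C9, C9 carries one hydrogen, and C4 bears an aryl ring with a trifluoromethyl group on it.

What happens to these atoms? The step as drawn is `O=[S@:3]1[CH2:2][C:4](c2cccc(C(F)(F)F)c2)=[CH:9][CH2:1][O:6]1>>O=[S:3]=[O:6].FC(F)(F)c1cccc([C:4](=[CH2:2])[CH:9]=[CH2:1])c1`. The step drawn here, read from left to right, is a retro-hetero-Diels-Alder loss of sulfur dioxide from a sultine to a diene. C2-S3 breaks and C1-O6 breaks. C2-C4 and C9-C1 each rise to a double bond, O6-S3 rises to a double bond, and C4-C9 drops to a single bond. The reacting atoms form a ring of six atoms in the transition state, which is endo.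

What would one expect from these structures? The forecaster reasoned that the breaking carbon-oxygen and carbon-sulfur bonds were weak. It argued that the remote aryl group should ease the climb slightly. The forecaster expected the reaction to run clearly downhill. It reasoned that two weak sigma bonds would give way to two strong sulfur-oxygen double bonds and a conjugated aryl diene, but that tally is mistaken, as the sultine already has one sulfur-oxygen double bond and the step adds only one more.

How high is the climb? Barriers are counted from the reactant at its lowest located minimum; unless something else is named they are given in electronic energy, in the gas phase, at ωB97M-V/def2-TZVP//B3LYP-D3(BJ)/def2-SVP. The calculation gives a 23.2 kcal/mol barrier in electronic energy above the reactant at its lowest located minimum at ωB97M-V/def2-TZVP//B3LYP-D3(BJ)/def2-SVP in the gas phase. The blind forecast of 27.0 kcal/mol for the barrier in electronic energy above the reactant at its lowest located minimum at ωB97M-V/def2-TZVP//B3LYP-D3(BJ)/def2-SVP in the gas phase came out 3.8 kcal/mol too high.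

What happens to that number when the kind of energy changes? Zero-point energy gives the step a 21.5 kcal/mol barrier in electronic energy with zero-point energy above the reactant at its lowest located minimum at ωB97M-V/def2-TZVP//B3LYP-D3(BJ)/def2-SVP in the gas phase. Enthalpy gives it a 21.6 kcal/mol barrier in enthalpy above the reactant at its lowest located minimum at ωB97M-V/def2-TZVP//B3LYP-D3(BJ)/def2-SVP in the gas phase. Free energy, taken harmonically, gives it a 21.8 kcal/mol barrier in free energy (harmonic, 1 atm) above the reactant at its lowest located minimum at ωB97M-V/def2-TZVP//B3LYP-D3(BJ)/def2-SVP in the gas phase. The treatment of low modes after Grimme places each vibration's entropy between that of a harmonic oscillator and that of a free rotor, closer to the rotor the softer the vibration, while zero-point energy and enthalpy stay harmonic. With that treatment the step has a 21.5 kcal/mol barrier in free energy (low modes after Grimme, 1 atm) above the reactant at its lowest located minimum at ωB97M-V/def2-TZVP//B3LYP-D3(BJ)/def2-SVP in the gas phase. The change of standard state brings a 21.8 kcal/mol barrier in free energy (harmonic, 1 M) above the reactant at its lowest located minimum at ωB97M-V/def2-TZVP//B3LYP-D3(BJ)/def2-SVP in the gas phase. The low-mode treatment in that same standard state brings a 21.5 kcal/mol barrier in free energy (low modes after Grimme, 1 M) above the reactant at its lowest located minimum at ωB97M-V/def2-TZVP//B3LYP-D3(BJ)/def2-SVP in the gas phase.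

What do other levels make of the same geometries? With the saddle point and the minima on both sides kept as optimised at B3LYP-D3(BJ)/def2-SVP, the barrier in electronic energy above the reactant at its lowest located minimum in the gas phase comes to 18.9 kcal/mol at B3LYP-D3(BJ)/def2-SVP, 26.0 kcal/mol at M06-2X/6-311+G(d,p), 27.0 kcal/mol at ωB97X-D/def2-SVP, 22.3 kcal/mol at ωB97X-D/def2-TZVP and 23.2 kcal/mol at ωB97M-V/def2-TZVP.

How far does each stand from the level of the geometry? In electronic energy in the gas phase, the change from B3LYP-D3(BJ)/def2-SVP to M06-2X/6-311+G(d,p)//B3LYP-D3(BJ)/def2-SVP raises the barrier, counted from the reactant at its lowest located minimum, by 7.1 kcal/mol. Likewise, in electronic energy in the gas phase, the change from B3LYP-D3(BJ)/def2-SVP to ωB97X-D/def2-SVP//B3LYP-D3(BJ)/def2-SVP raises the barrier, counted from the reactant at its lowest located minimum, by 8.1 kcal/mol. Last, in electronic energy in the gas phase, the change from B3LYP-D3(BJ)/def2-SVP to ωB97X-D/def2-TZVP//B3LYP-D3(BJ)/def2-SVP raises the barrier, counted from the reactant at its lowest located minimum, by 3.4 kcal/mol.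

Where does the step lead? The step has a reaction energy of 9.6 kcal/mol in electronic energy between the minima at the two ends of the path at B3LYP-D3(BJ)/def2-SVP in the gas phase. It shows a reaction energy of 8.1 kcal/mol in electronic energy between the minima at the two ends of the path at ωB97M-V/def2-TZVP//B3LYP-D3(BJ)/def2-SVP in the gas phase. The calculation finds a reaction energy of 9.8 kcal/mol in electronic energy between the separate, relaxed molecules of the two sides at ωB97M-V/def2-TZVP//B3LYP-D3(BJ)/def2-SVP in the gas phase. The blind forecast of -14.0 kcal/mol for the reaction energy in electronic energy between the separate, relaxed molecules of the two sides at ωB97M-V/def2-TZVP//B3LYP-D3(BJ)/def2-SVP in the gas phase came out 23.8 kcal/mol too low.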